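As drawn, `C[C:8](C)=[N+:3](c1c(F)c(F)c(F)c(F)c1F)[BH3-:2]` has boron B2 bound to nitrogen N3 and carrying the hydrogen H2, while N3 is double-bonded to C8, which bears two methyl groups. N3 also bears a pentafluorophenyl ring, with fluorine on both ring positions next to the carbon attached to N3. The step as drawn is `C[C:8](C)=[N+:3](c1c(F)c(F)c(F)c(F)c1F)[BH3-:2]>>C[CH:8](C)[N:3](c1c(F)c(F)c(F)c(F)c1F)[BH2:2]`. H2 moves from B2 to C8, the two atoms that flank N3. In the same step, H2-C8 forms, B2-H2 breaks and C8-N3 drops to a single bond.

The second reactant, `[BH3-:2][N+:3](=[C:8](C)C)C(C)C`, differs in one group: an isopropyl group stands on N3 in place of the ring. The varied group therefore sits on N3, directly next to both B2 and C8, while the hydrogen in transit is bonded to neither N3 nor the group.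

The forecaster reasoned that the isopropyl group would feed electron density into N3 and soften the positive charge at C8. The forecaster expected the five fluorines to make the ring a strong acceptor and C8 more electrophilic. The forecaster judged that the boron end would be alike in both members and that the acceptor side would decide. The forecaster concluded that the pentafluorophenyl member would have the lower barrier, and it guessed a size for the gap.

Energies are given in electronic energy at ωB97M-V/def2-TZVP//B3LYP-D3(BJ)/def2-SVP in the gas phase, unless something else is named, and a barrier is counted from the reactant at its lowest located minimum. On the direction of the effect, the blind forecast that the pentafluorophenyl member would have the lower barrier does not hold: the barrier in electronic energy above the reactant at its lowest located minimum at ωB97M-V/def2-TZVP//B3LYP-D3(BJ)/def2-SVP in the gas phase for the isopropyl member, 24.8 kcal/mol, is lower than that for the pentafluorophenyl member, 27.7 kcal/mol. The blind forecast of 3.0 kcal/mol for the gap by which the pentafluorophenyl member would lie below the other, both barriers taken in electronic energy above the reactant at its lowest located minimum at ωB97M-V/def2-TZVP//B3LYP-D3(BJ)/def2-SVP in the gas phase, came out 5.9 kcal/mol too large.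

Put as one difference between the members, the barrier in electronic energy above the reactant at its lowest located minimum at ωB97M-V/def2-TZVP//B3LYP-D3(BJ)/def2-SVP in the gas phase of the pentafluorophenyl member lies 2.9 kcal/mol above that of the isopropyl member. A second pair of barriers stands beside it: the barrier in electronic energy above the reactant at its lowest located minimum at B3LYP-D3(BJ)/def2-SVP in the gas phase for the isopropyl member, 27.0 kcal/mol, and that for the pentafluorophenyl member, 26.7 kcal/mol, are about the same.

The saddle points can now be examined bond by bond. By bond order is meant the Wiberg bond order in the IAO basis, at B3LYP-D3(BJ)/def2-SVP. In the calculation, the transition state is early in both members. The forming bond ends at C8, one atom away from the varied group, and here H2-C8 at the transition state of the pentafluorophenyl member, 2.12 Å, is longer than that bond at the transition state of the isopropyl member, 1.96 Å. At the breaking bond, the share of its change in bond order that B2-H2 has made at the transition state of the isopropyl member, 15%, is larger than that at the transition state of the pentafluorophenyl member, 8%. Two further quantities belong to the same comparison: the two members are about the same in the B2-H2 distance and the share of its change in bond order that H2-C8 has made, all at the transition state. Within one member, the two bonds can also be set against each other, and at the transition state of the pentafluorophenyl member, B2-H2 and H2-C8 are about equally far along.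

The step ends in the two products, `BN(c1c(F)c(F)c(F)c(F)c1F)C(C)C` and `BN(C(C)C)C(C)C`. At this end of the path, the reaction energy in electronic energy between the separate, relaxed molecules of the two sides at ωB97M-V/def2-TZVP//B3LYP-D3(BJ)/def2-SVP in the gas phase for the pentafluorophenyl member, -27.0 kcal/mol, is lower than that for the isopropyl member, -23.7 kcal/mol.

Does the H2-C8 distance at the transition state go along with the barrier here?

In this pair the lower barrier in electronic energy above the reactant at its lowest located minimum at ωB97M-V/def2-TZVP//B3LYP-D3(BJ)/def2-SVP in the gas phase goes with the shorter H2-C8 distance at the transition state.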